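In `CC[S:2]([CH2:8][CH3:9])=[N:6]C(=O)c1ccc(Cl)cc1>>[CH2:9]=[CH2:8].CC[S:2][NH:6]C(=O)c1ccc(Cl)cc1`, the bonds to make and break are H9-N6, H9-C9 and C8-S2. As drawn, from left to right, this step is a syn elimination of a sulfilimine over five centres, the nitrogen taking the beta hydrogen, giving an alkene and a sulfenamide. The reactant `CC[S:2]([CH2:8][CH3:9])=[N:6]C(=O)c1ccc(Cl)cc1` has sulfur S2 at its centre, bearing two ethyl groups and a double bond to nitrogen N6. N6 carries an acyl group: a carbonyl carbon joined to a benzene ring, with a chlorine on the ring carbon opposite that attachment. Of the two ethyl groups, one does the work. Its methylene carbon C8 is bonded to S2, and its methyl carbon C9 holds H9 among its three hydrogens. Reading along the drawing, N6 is bonded to S2, S2 to C8, C8 to C9 and C9 to H9, and the nitrogen at one end of that chain has no hydrogen of its own. H9-C9 breaks and H9-N6 forms, which hands the hydrogen from carbon to nitrogen across the chain. C8-S2 breaks as well, and that cuts the two carbons loose from sulfur. C9-C8 rises to a double bond, giving ethene, `[CH2:9]=[CH2:8]`. The other product is `CC[S:2][NH:6]C(=O)c1ccc(Cl)cc1`: N6 now bears the former H9 and the acyl group, and the sulfur-nitrogen bond, drawn double in the reactant, is drawn single here, with S2 bearing the remaining ethyl group. The geometries come from B3LYP-D3(BJ)/def2-SVP; the barriers, electronic energies in the gas phase, count from the reactant at its lowest located minimum. 26.3 kcal/mol at B3LYP/def2-SVP, 26.2 kcal/mol at B3LYP-D3(BJ)/def2-SVP: this step's barrier moves by -0.1 kcal/mol between the two. Of its class 95 steps are computed alike: for them that move has a median of 0.0 kcal/mol, and eight of ten lie between -0.8 kcal/mol and +0.8 kcal/mol: this step lies inside that span. A small median move, 0.0 kcal/mol: the allowance is what to mind; what carries over to a next step computed alike is the barrier at B3LYP/def2-SVP plus the class's median, with an allowance of 0.8 kcal/mol, as an estimate of the barrier at B3LYP-D3(BJ)/def2-SVP: it held in eight of ten or more of these steps. This step's own barriers, 26.3 kcal/mol at B3LYP/def2-SVP and 26.2 kcal/mol at B3LYP-D3(BJ)/def2-SVP, differ by 0.1 kcal/mol; the median puts the sum at 26.3 kcal/mol, a distance of 0.1 kcal/mol: within the allowance. The 95 steps counted include this step. On the same geometries the more reliable ωB97M-V/def2-TZVP gives this step a barrier of 36.4 kcal/mol.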